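Look at the board: `CC[N:1]=[N+:3]=[N-:9].C1COC(C[C:2]#[CH:7])O1>>CC[n:1]1[n:3][n:9][cH:7][c:2]1CC1OCCO1`. Which groups sit on the reacting atoms? N1 carries an ethyl group, and N9 at the far end of the azide carries none. On the alkyne, C7 bears a hydrogen, while C2 bears a methylene group leading to a ring of five atoms with two oxygens in it. Which bonds must form? N1-C2 forms and N9-C7 forms, in the same step, and a new ring of five atoms closes through N1, N3, N9, C7 and C2.

As drawn, from left to right, this step is a 1,3-dipolar cycloaddition of an azide to an alkyne.

What would you expect from these structures alone? The forecaster reasoned that neither partner was activated. It argued that the ethyl group would do little to the azide and that the chain on C2 would act as a plain alkyl group. The forecaster judged that bending both linear partners toward the ring would have to be paid for in full. It expected the ethyl group on N1 to push the barrier up a little from its place next to the chain on C2. And the energy of the whole step? The forecaster reasoned that two pi bonds would be traded for two new sigma bonds. It expected the new ring to add a further gain.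

Now to the calculation: what follows is electronic energy at ωB97M-V/def2-TZVP on geometries from B3LYP-D3(BJ)/def2-SVP in the gas phase, with each barrier counted from the separated molecules, wherever nothing else is named. How high is the climb? The calculation finds a barrier of 18.5 kcal/mol at ωB97M-V/def2-TZVP//B3LYP-D3(BJ)/def2-SVP in the gas phase, in electronic energy, above the separated molecules. The blind forecast of 25.0 kcal/mol for the barrier in electronic energy above the separated molecules at ωB97M-V/def2-TZVP//B3LYP-D3(BJ)/def2-SVP in the gas phase turned out 6.5 kcal/mol too high.

What do other levels make of the same saddle point? On the geometries optimised at B3LYP-D3(BJ)/def2-SVP, the saddle point's and those of the minima on both sides, the barrier in electronic energy above the separated molecules in the gas phase comes to 11.5 kcal/mol at B3LYP-D3(BJ)/def2-SVP, 16.2 kcal/mol at PBE0-D3(BJ)/def2-TZVP, 17.9 kcal/mol at ωB97X-D/6-311+G(d,p) and 18.5 kcal/mol at ωB97M-V/def2-TZVP. Start from the level on which the geometries were optimised: from B3LYP-D3(BJ)/def2-SVP to PBE0-D3(BJ)/def2-TZVP//B3LYP-D3(BJ)/def2-SVP the barrier, counted from the separated molecules, rises by 4.7 kcal/mol; both barriers are in electronic energy in the gas phase. The next comparison starts from the same place: from B3LYP-D3(BJ)/def2-SVP to ωB97X-D/6-311+G(d,p)//B3LYP-D3(BJ)/def2-SVP the barrier, counted from the separated molecules, rises by 6.4 kcal/mol; both barriers are in electronic energy in the gas phase.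

Where does the step lead? The path ends at a reaction energy of -72.3 kcal/mol at ωB97M-V/def2-TZVP//B3LYP-D3(BJ)/def2-SVP in the gas phase, in electronic energy, between the minima at the two ends of the path. The geometry's own level has a reaction energy of -71.3 kcal/mol at B3LYP-D3(BJ)/def2-SVP in the gas phase, in electronic energy, between the minima at the two ends of the path. The step also shows a reaction energy of -78.3 kcal/mol at ωB97M-V/def2-TZVP//B3LYP-D3(BJ)/def2-SVP in the gas phase, in electronic energy, between the separate, relaxed molecules of the two sides. The blind forecast of -60.0 kcal/mol for the reaction energy in electronic energy between the separate, relaxed molecules of the two sides at ωB97M-V/def2-TZVP//B3LYP-D3(BJ)/def2-SVP in the gas phase turned out 18.3 kcal/mol too high.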